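`C[CH:3]=[C:8]=O.C[Si](C)(C)CC[CH:2]=[O:6]>>C[Si](C)(C)CC[C@@H:2]1[C@H:3](C)[C:8](=O)[O:6]1`

`O=[C:8]=[CH:3]F.C[Si](C)(C)CC[CH:2]=[O:6]>>C[Si](C)(C)CC[C@@H:2]1[C@H:3](F)[C:8](=O)[O:6]1`

One class holds both reactions shown: taken from left to right as drawn, either one is a [2+2] cycloaddition of a ketene with a carbonyl compound to a beta-lactone.

One group separates the two drawings: the methyl member carries a methyl group on C3, and the fluoro member carries a fluoro group there. Left-hand side, in each member: two molecules, a ketene with C3 doubly bonded to C8, and an aldehyde with C2 doubly bonded to O6, its chain ending in a trimethylsilyl group. Right-hand side, in each member: one molecule, a beta-lactone. Its ring has four atoms. Bond bookkeeping for both members: C3-C2 forms, a new bond between the substituted ketene carbon and the aldehyde carbon. C8-O6 forms, a new bond between the ketene's carbonyl carbon and the aldehyde oxygen. C3-C8 drops to a single bond. C2-O6 drops to a single bond. Note for later: on the left-hand side the changed group sits directly on C3, a reacting atom, the ketene end that also bears one hydrogen. On the right-hand side it sits on C3 as well, now a ring atom bonded to C2 and C8.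

Two reaction energies within 1.0 kcal/mol of each other are too close to call; otherwise the more negative one is named as the lower; for both members the reaction energy is taken between the separate, relaxed molecules of the two sides, right-hand side less left-hand side; what is compared throughout is the electronic reaction energy at B3LYP-D3(BJ)/def2-SVP; reactants and products keep their gas-phase structures, and the solvent model is applied to these in a single-point calculation.

The methyl member's reaction energy in the gas phase amounts to -34.7 kcal/mol, the fluoro member's to -45.5 kcal/mol; the fluoro member's reaction energy is the lower of the two, by 10.8 kcal/mol.

In a conductor-like polarizable continuum model of toluene the methyl member shows a reaction energy of -34.8 kcal/mol, the fluoro member one of -45.8 kcal/mol, so that the fluoro member lies 11.0 kcal/mol lower.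

The difference, the fluoro member's reaction energy less the methyl member's, is what a formal exchange would cost or give: the fluoro member's reaction forwards together with the methyl member's backwards.

From the gas phase to the conductor-like model of toluene, -0.1 kcal/mol is the shift of the methyl member's reaction energy and -0.3 kcal/mol that of the fluoro member's: the difference goes from -10.8 kcal/mol to -11.0 kcal/mol, a change of 0.2 kcal/mol.

The count for this class covers 461 pairs built from 357 reactions: by size, reaction energies shift by 0.2 kcal/mol in the median and differences change by 0.2 kcal/mol; eight in ten differences change by no more than 0.4 kcal/mol; a lower member can be named in the gas phase in 393 pairs: in the conductor-like model of toluene the same member is lower in 387, the other in none, and the call is too close in 6; this pair was itself counted.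

If a further pair from the class is to be judged, carry the difference in the gas phase over unchanged; eight times out of ten the difference in the conductor-like model of toluene lies within 0.4 kcal/mol of that; of the 393 ranked pairs the ranking survives in 387; in this class one reaction energy alone shifts no more than a difference changes: 0.2 kcal/mol against 0.2 kcal/mol in the median; what is measured is the change of medium, not the error of the continuum model.

Held against that rule, this pair's difference changes by 0.2 kcal/mol, within the rule's 0.4 kcal/mol; and the fluoro member keeps the lower reaction energy from the gas phase to the conductor-like model of toluene.

How often such an estimate holds was counted on some computed cases of the class; for further cases it may hold less often.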